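What does it take to join the pyrrole to the substrate in this step, and how high is its barrier?

In `c1(c2c(c(ccc2)/[NH+:7]=[C:2](/c2ccc(cc2)F)C)nc(C)c1)OCc1ncccc1.[c:8]1(C)[cH:1]cc[nH:9]1.O=P(Oc1ccccc1)([O-])Oc1ccccc1>>c1c(ccc(c1)[C@:2]([NH:7]c1c2c(c(OCc3ccccn3)cc(n2)C)ccc1)(C)[C@@H:1]1C=C[NH+:9]=[C:8]1C)F.c1ccccc1OP(=O)(Oc1ccccc1)[O-]`, C2 of the substrate bears a methyl group and a fluorophenyl ring and is double-bonded to N7. N7 carries a hydrogen, the formal positive charge and a quinoline ring. C1 of the pyrrole carries a hydrogen and sits next to C8, which bears the methyl group and is bonded to N9. The diphenyl phosphate stands on both sides of the arrow, unchanged. The drawing shows an addition of an indole or pyrrole to an iminium ion, with a phosphate beside both.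

One new bond forms, C2-C1. As drawn, C2-N7 drops to a single bond, C1-C8 becomes a single bond and C8-N9 becomes a double bond, so the formal positive charge stands on N9 in the product.

The forecaster reasoned that C2 would be a strong electrophile because the iminium ion would carry a full charge. It reasoned that the fluorophenyl ring and the phosphate at N7 would moderate that strength. The forecaster judged that the quaternary centre forming at C2 would add to the cost. C1 should be less nucleophilic than the free alpha position, though the methyl group on C8 should help with the charge developing there. A phosphate bridge between N7 and N9 should lower the barrier. The forecaster thought that losing the pyrrole ring's character would make the step uphill. An uphill step should have a fairly late transition state. The forecaster reasoned that the quaternary centre would stretch the forming bond a little.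

The saddle point comes next. GFN2-xTB yielded the Wiberg bond orders. For the forming bond the calculation returns C2-C1 measuring 2.12 Å in the transition structure, against C2-C1 at 1.60 Å at the path's end. The blind guess of 2.05 Å for C2-C1 in the transition structure is 0.07 Å shorter than the calculated value. The new bond has a C2-C1 bond order of 0.36. The same structure has a C2-N7 bond order of 1.28, a C1-C8 bond order of 1.25 and a C8-N9 bond order of 1.41.

That leaves the energy of the step. Gas-phase free energy (298 K and 1 atm, Grimme's treatment of low modes) is meant, counted from the reactant-side minimum, if nothing else is said; in that minimum the molecules lie together as a single complex. Both energies and geometries rest on a neural network potential, OrbMol v2. For the climb, the calculation arrives at a barrier that comes to 24.6 kcal/mol. The blind forecast of 18.0 kcal/mol for the barrier lies 6.6 kcal/mol under the calculated value. The balance of the step is a 16.6 kcal/mol reaction energy between the minima at either end, the products staying together as an ion pair. The barrier rests on one starting conformer. The potential aims to copy ωB97M-V in def2-TZVPD. A correction fitted to DFT on related steps raised the energy of the saddle point by four tenths of a kcal/mol.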